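The bonds to make and break can be read from the drawn reaction: `CCC/[CH:3]=[CH:7]\[O:2][CH2:8][C:4]#[CH:1]>>CCC[C@H:3]([CH:1]=[C:4]=[CH2:8])[CH:7]=[O:2]`. C3-C1 has to form, and O2-C8 has to break. In the starting material O2 joins the alkene carbon C7 to the methylene carbon C8, C8 is attached to the alkyne carbon C4, the far end of the alkyne is C1, and C3 carries the propyl chain. In the product C3 holds the propyl chain, the aldehyde carbon C7 and C1, and the allene runs through C1, C4 and C8. C3-C7 drops to a single bond, C7-O2 rises to a double bond, C8-C4 rises to a double bond, and C4-C1 drops from a triple to a double bond. The step drawn here, read from left to right, is a propargyl Claisen-type [3,3]-sigmatropic rearrangement to an allene. At the transition state the reacting atoms form a ring of six atoms: C3, C7, O2, C8, C4 and C1.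

Anyone planning this step wants a barrier, yet one saddle point can be quoted in several ways. How high is it in plain electronic energy? Where does it stand once vibrations and temperature enter? Does it move when the same geometries go to other levels? And where does the step end?

Unless something else is named, an energy here is an electronic energy at ωB97M-V/def2-TZVP on geometries from B3LYP-D3(BJ)/def2-SVP in the gas phase, and a barrier is counted from the reactant at its lowest located minimum. The saddle point for this shift carries a barrier in electronic energy above the reactant at its lowest located minimum at ωB97M-V/def2-TZVP//B3LYP-D3(BJ)/def2-SVP in the gas phase that comes to 31.5 kcal/mol.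

Vibrations come in next. Zero-point energy is the vibrational energy that a molecule keeps even at absolute zero. With that term included, the saddle point carries a barrier in electronic energy with zero-point energy above the reactant at its lowest located minimum at ωB97M-V/def2-TZVP//B3LYP-D3(BJ)/def2-SVP in the gas phase that comes to 29.9 kcal/mol. Seen from the geometry calculation, going from electronic energy to electronic energy with zero-point energy at B3LYP-D3(BJ)/def2-SVP in the gas phase lowers the barrier, counted from the reactant at its lowest located minimum, by 1.6 kcal/mol.

Enthalpy is the next kind of energy to look at. Here the step has a barrier in enthalpy above the reactant at its lowest located minimum at ωB97M-V/def2-TZVP//B3LYP-D3(BJ)/def2-SVP in the gas phase that comes to 29.5 kcal/mol. The matching shift is plain enough: going from electronic energy to enthalpy at B3LYP-D3(BJ)/def2-SVP in the gas phase lowers the barrier, counted from the reactant at its lowest located minimum, by 2.0 kcal/mol.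

Free energy comes after that. The step now faces a barrier in free energy (harmonic, 1 atm) above the reactant at its lowest located minimum at ωB97M-V/def2-TZVP//B3LYP-D3(BJ)/def2-SVP in the gas phase that comes to 31.6 kcal/mol. Again the geometry calculation offers a comparison: going from electronic energy to free energy (harmonic, 1 atm) at B3LYP-D3(BJ)/def2-SVP in the gas phase moves the barrier, counted from the reactant at its lowest located minimum, by 0.1 kcal/mol, which counts as about the same.

The treatment of the low modes can be changed as well. That version of the free energy gives a barrier in free energy (low modes after Grimme, 1 atm) above the reactant at its lowest located minimum at ωB97M-V/def2-TZVP//B3LYP-D3(BJ)/def2-SVP in the gas phase that comes to 30.7 kcal/mol. Its shift reads the same way: going from electronic energy to free energy (low modes after Grimme, 1 atm) at B3LYP-D3(BJ)/def2-SVP in the gas phase moves the barrier, counted from the reactant at its lowest located minimum, by 0.8 kcal/mol, which counts as about the same.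

The standard state remains. The harmonic treatment then gives a barrier in free energy (harmonic, 1 M) above the reactant at its lowest located minimum at ωB97M-V/def2-TZVP//B3LYP-D3(BJ)/def2-SVP in the gas phase that comes to 31.6 kcal/mol. The low-mode treatment gives a barrier in free energy (low modes after Grimme, 1 M) above the reactant at its lowest located minimum at ωB97M-V/def2-TZVP//B3LYP-D3(BJ)/def2-SVP in the gas phase that comes to 30.7 kcal/mol.

Now keep the geometries as they are and change the method behind the energy. The barrier in electronic energy above the reactant at its lowest located minimum in the gas phase, always with the saddle point and the minima on both sides as optimised at B3LYP-D3(BJ)/def2-SVP, comes to 27.1 kcal/mol at B3LYP-D3(BJ)/def2-SVP, 31.6 kcal/mol at M06-2X/6-311+G(d,p), 32.2 kcal/mol at ωB97X-D/def2-TZVP and 31.5 kcal/mol at ωB97M-V/def2-TZVP. Taking one method at a time, going from B3LYP-D3(BJ)/def2-SVP to M06-2X/6-311+G(d,p)//B3LYP-D3(BJ)/def2-SVP, in electronic energy in the gas phase, raises the barrier, counted from the reactant at its lowest located minimum, by 4.5 kcal/mol. Likewise, going from B3LYP-D3(BJ)/def2-SVP to ωB97X-D/def2-TZVP//B3LYP-D3(BJ)/def2-SVP, in electronic energy in the gas phase, raises the barrier, counted from the reactant at its lowest located minimum, by 5.1 kcal/mol.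

The step shows a -22.8 kcal/mol reaction energy in electronic energy between the minima at the two ends of the path at B3LYP-D3(BJ)/def2-SVP in the gas phase. It also shows a -21.2 kcal/mol reaction energy in electronic energy between the minima at the two ends of the path at ωB97M-V/def2-TZVP//B3LYP-D3(BJ)/def2-SVP in the gas phase.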